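On the board we write the whole step: `C1CCCN(CC[N:2]1C(C)C)C(=O)[C@H]1COc2c(cccc2)O1.[CH3:9][Br:6]>>CC(C)[N@@+:2]1([CH3:9])CCCCN(C(=O)[C@H]2COc3ccccc3O2)CC1.[Br-:6]`. Two bonds concern us: N2-C9 has to be made and C9-Br6 has to be broken. What happens here is a displacement of halide from an alkyl halide by a tertiary amine. In the reactants N2 carries an isopropyl group and two ring carbons, and C9 is a methyl carbon bonded to Br6. The ring holds eight atoms, two of them nitrogens. In the product N2 bears four carbons and a positive formal charge, and Br6 is a bromide anion.

How high does the saddle point stand above the reactants? And what does that answer depend on: which kind of energy, and which zero?

Before any number we fix our terms: values are gas-phase electronic energy, counted from the separated molecules, if nothing else is said. A neural network potential named OrbMol v2 produced coordinates and energies. For the substrate and the bromomethane, the step has a 23.6 kcal/mol barrier, in electronic energy, above the separated molecules. The path began from one starting conformer.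

We go on now from electronic energy to free energy. The treatment of low modes after Grimme gives each vibration an entropy between that of a harmonic oscillator and that of a free rotor, nearer the rotor the softer the vibration, while zero-point energy and enthalpy stay harmonic. The barrier from the separated molecules climbs by 13.7 kcal/mol as free energy (low modes treated after Grimme, 298 K, 1 atm) takes the place of electronic energy. That leaves the step with a 37.3 kcal/mol barrier, in free energy, above the isolated molecules.

Where does the count begin? The two partners can stand apart, or they can sit together as one pair with a minimum of its own. How high is the saddle point over that pair? The computation returns a 26.7 kcal/mol barrier, in electronic energy, above the complex of both partners. The electronic barrier is 3.1 kcal/mol higher from the two partners' complex than from the separate molecules. Taken in free energy, the same saddle point has a 30.1 kcal/mol barrier, in free energy, above the complex of the two partners. The potential mimics ωB97M-V/def2-TZVPD.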